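As drawn in `COC(=O)O[C:8]1=[CH:7][C@@:6](C)([C:3](=O)OC)[CH:5]=[CH:4]1>>COC(=O)O[C:8]1=[CH:4][C@H:5]([C:3](=O)OC)[C:6](C)=[CH:7]1`, the reactant is built on a five-membered carbon ring whose one saturated atom, C6, carries two groups: a methyl group and a methyl ester group attached through its carbonyl carbon C3. C6 bears no hydrogen. Its ring neighbours are C5 and C7, and each of these bears one hydrogen. C5 is double-bonded to C4, which also bears one hydrogen, and C7 is double-bonded to C8. C8 carries the ring's remaining substituent, a methyl carbonate group joined through oxygen. C4 and C8 are linked by a single bond, which closes the ring.

As drawn, from left to right, this step is a [1,5]-sigmatropic shift of an acyl group around a cyclopentadiene ring.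

The group on the move is the methyl ester group, and C3 is its point of attachment throughout. Between the two drawn structures C3-C6 breaks and C3-C5 forms, which carries the ester group from C6 onto its ring neighbour C5. The atom that receives it bears a hydrogen, and the atom that gives it up bears the methyl group. The methyl group stays on C6, the hydrogen stays on C5, and these two ring atoms remain joined by a single bond. The ring's double bonds are redrawn as well. C5-C4 drops to a single bond and C6-C7 rises to a double bond. C8-C7 drops to a single bond and C4-C8 rises to a double bond. In the product C5 is the saturated ring atom, bearing the ester group and one hydrogen, and it is a stereocentre, as C6 is in the reactant. C6 now bears the methyl group as a substituent on a double bond to C7, which keeps its hydrogen. C8 keeps the carbonate group and is double-bonded to C4, which keeps its hydrogen as well. On both sides the carbon with the carbonate group is one of the two inner carbons of the diene. Inside the ester group and inside the carbonate group the drawn bonds stay as they are.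

At B3LYP-D3(BJ)/def2-SVP in the gas phase: electronic energies, counted from the minimum at the reactant end of the path; a bond's progress is the share made of its change in Wiberg bond order between the path's two ends. This step's barrier is 28.1 kcal/mol and its reaction energy -2.8 kcal/mol. The saddle point has C3-C5 at 1.90 Å (bond order 0.42) and C3-C6 at 1.91 Å (bond order 0.42). The 184 steps of its class, computed alike, have a median of 49% for how far the two forming and breaking bonds have come at the saddle point, and eight of ten lie between 48% and 52%; here it is 50% on the mean: this step lies inside that span. Cut in two at their median reaction energy, -2.7 kcal/mol, these steps stand so: the half with the lower reaction energies has its saddle points at a median of 49%, the other half at 50%: within a point of each other: in this class the two halves do not part; this step is of the half with the lower reaction energies. Its class beside two others computed alike, in the order of their median reaction energies; each gives that median and the median of how far the bonds have come at the saddle points: 259 steps of the kind a loss of carbon dioxide from a dioxazolone to an isocyanate (the Lossen type): -46.1 kcal/mol, 45%; 407 steps of the kind a 1,3-dipolar cycloaddition of a nitrone to an alkene: -20.2 kcal/mol, 39%; this step's own class, 184 steps: -2.7 kcal/mol, 49%. On a next step of this step's class allow for 3 points to either side of the class's median: eight of ten or more of its steps lie within that.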